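The reactant `CC(C)(C)O/[CH:2]=[CH:8]/[CH2:1][O:9][CH:7]=[CH2:6]` is an open chain in which O9 links two unsaturated units. On one side of O9 stands the vinyl group, C7 doubly bonded to the terminal methylene C6. On the other side stands the methylene C1, then C8, then C2, with a double bond between C8 and C2. C2 bears the tert-butoxy group, whose oxygen is bonded directly to this reacting carbon. In the product `CC(C)(C)O[C@H:2]([CH2:6][CH:7]=[O:9])[CH:8]=[CH2:1]` the same oxygen still sits on C2, which has become a stereocentre with four different neighbours.

Comparison of the two drawings gives the bond changes. C6-C2 forms and O9-C1 breaks. C7-O9 rises to a double bond, which turns C7 into an aldehyde carbon, and C1-C8 rises to a double bond, which leaves a terminal vinyl group. C6-C7 drops to a single bond, and C8-C2 drops to a single bond. The six reacting atoms form a ring of six atoms at the transition state, and its shape is a boat.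

The forecaster reasoned that no intermediate is plausible for such a cyclic shift, so that the path should run in one stage. It reasoned that the boat should cost several units of energy above a chair. The oxygen on C2 was expected to stabilise positive character on the allyl part as the link from C1 to O9 loosens, which would take something off the barrier. The same effect was expected to let bond breaking run ahead of bond making. The forecaster thought that the tert-butyl group would cancel part of the electronic help. The forecaster judged that the reaction should be close to thermoneutral or mildly exothermic, with partial bonds of intermediate length, so that the transition state would be central.

The path is now followed from the reactant end. Two conventions are needed: unless something else is named, an energy here is an electronic energy at B3LYP-D3(BJ)/def2-SVP in the gas phase, and a barrier is counted from the minimum at the reactant end of the path, and the bond orders are of Wiberg's kind, in the IAO basis. The place to look in the opening quarter of the stretch is the pair of bonds that close and open the ring: at 25% of the stretch of the path in which the bonds change the electronic energy at B3LYP-D3(BJ)/def2-SVP in the gas phase is 25.5 kcal/mol above the minimum at the reactant end of the path, with C6-C2 at 2.67 Å (bond order 0.11), O9-C1 at 1.89 Å (0.52). The top of the path comes next, and the calculation gives a barrier in electronic energy above the minimum at the reactant end of the path at B3LYP-D3(BJ)/def2-SVP in the gas phase that comes to 28.3 kcal/mol. A single-point energy on the same geometries yields a barrier in electronic energy above the minimum at the reactant end of the path at ωB97M-V/def2-TZVP//B3LYP-D3(BJ)/def2-SVP in the gas phase that comes to 34.6 kcal/mol. As to the height, the blind forecast of 31.0 kcal/mol for the barrier in electronic energy above the minimum at the reactant end of the path at B3LYP-D3(BJ)/def2-SVP in the gas phase came out 2.7 kcal/mol too high. Where does this saddle point lie? The transition state lies at 42% of the stretch of the path in which the bonds change. On its position, the blind forecast that the transition state would be central holds: judged by how far the bond changes have come, the transition state is central. The two ring bonds can also be timed individually: O9-C1 reaches half of its change at 29% of the stretch of the path in which the bonds change, and C6-C2 reaches half of its change at 61% of that stretch. Concerning the sequence, the blind forecast that O9-C1 would change before C6-C2 along the path holds: along the path O9-C1 changes before C6-C2. The forecast that the path would run in one stage holds: along the path the bonds change in one stage. What remains to inspect is the product end, where C2 and C6 are the atoms to watch: at 99% of the stretch of the path in which the bonds change the electronic energy at B3LYP-D3(BJ)/def2-SVP in the gas phase is 4.2 kcal/mol above the minimum at the reactant end of the path, with C6-C2 at 1.69 Å (bond order 0.88), O9-C1 at 2.61 Å (0.01).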